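`[CH:5]#[N+:3][CH2-:9].COC(=O)O[CH:2]=[CH2:4]>>COC(=O)O[C@@H:2]1[CH:5]=[N:3][CH2:9][CH2:4]1`

`[CH:5]#[N+:3][CH2-:9].N#CC[CH:2]=[CH2:4]>>N#CC[C@H:2]1[CH:5]=[N:3][CH2:9][CH2:4]1`

The two reactions drawn here belong to one class: read from left to right, each is a 1,3-dipolar cycloaddition of a nitrile ylide to an alkene.

The one change between the two structures sits on C2 of the alkene: the methoxycarbonyloxy member has a methoxycarbonyloxy group there, bound through an oxygen, and the cyanomethyl member has a cyanomethyl group, bound through its methylene carbon. The rest of the drawing is shared. The dipole in both members is the parent nitrile ylide, a chain of three atoms: C5, a carbon with one hydrogen, is triple-bonded to N3, which carries the positive charge, and N3 is joined to C9, a methylene carbon with the negative charge. The alkene is a terminal one: C4 is a bare methylene end, double-bonded to C2, which holds the varied group and one hydrogen. In both members, C5-C2 forms and C9-C4 forms, and C2-C4 drops to a single bond. No bond is drawn as broken outright. The varied group sits directly on C2, a reacting atom that gains a bond. Each product is a five-membered ring holding one nitrogen, with the triple bond of the ylide now a carbon-nitrogen double bond. The group stays on its carbon, now a ring carbon next to the carbon of that double bond.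

The barriers are given in electronic energy, in the gas phase; the geometries come from B3LYP-D3(BJ)/def2-SVP for both levels; either member's barrier starts from the separated molecules; two barriers that lie 1.0 kcal/mol or less apart count as too close to call. For the methoxycarbonyloxy member the barrier at B3LYP-D3(BJ)/def2-SVP is 4.6 kcal/mol, for the cyanomethyl member it is 2.4 kcal/mol: the two lie 2.2 kcal/mol apart, and the cyanomethyl member has the lower barrier. At B3LYP-D3(BJ)/def2-TZVP, the methoxycarbonyloxy member has a barrier of 6.3 kcal/mol and the cyanomethyl member one of 4.0 kcal/mol; between the two lies a gap of 2.3 kcal/mol, the cyanomethyl member being the lower. The barriers move by +1.7 kcal/mol for the methoxycarbonyloxy member and by +1.6 kcal/mol for the cyanomethyl member between B3LYP-D3(BJ)/def2-SVP and B3LYP-D3(BJ)/def2-TZVP; with its sign, as the cyanomethyl member's barrier less the methoxycarbonyloxy member's, the gap reads -2.2 kcal/mol and then -2.3 kcal/mol: a move of 0.1 kcal/mol. Across 84 counted pairs of 96 reactions in this class, by size, the median move is 1.8 kcal/mol for a barrier and 0.2 kcal/mol for a gap, and eight gaps of ten move by 0.6 kcal/mol or less; the order that is called at B3LYP-D3(BJ)/def2-SVP, in 57 pairs, stands at B3LYP-D3(BJ)/def2-TZVP in 55, is turned round in none and is too close to call in 2; this pair is one of those counted. Where a further pair of the class comes in, the gap at B3LYP-D3(BJ)/def2-SVP stands for the gap at B3LYP-D3(BJ)/def2-TZVP, give or take 0.6 kcal/mol in eight cases of ten; a single barrier is another matter: its median move, 1.8 kcal/mol, is at least twice the gap's, 0.2 kcal/mol; these numbers are on the change of level alone, not on how true either level is. With 0.1 kcal/mol, the move of this pair's gap lies within the allowance of 0.6 kcal/mol; the cyanomethyl member has the lower barrier at B3LYP-D3(BJ)/def2-SVP and at B3LYP-D3(BJ)/def2-TZVP alike: the order holds.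

How often such an estimate holds was counted on some computed cases of the class; for further cases it may hold less often.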